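Take a look at the reaction as drawn for one of our two cases: `C/[N+:5]([CH2-:2])=[CH:8]\C.C1CC1[C:7]#[CH:4]>>C[N:5]1[CH2:2][C:7](C2CC2)=[CH:4][C@@H:8]1C`. What sits on the reacting atoms? The nitrogen N5 carries a methyl group and stands between two carbons: C2, a bare methylene end with the negative charge, and C8, which is doubly bonded to N5 and bears a methyl group of its own. In the other molecule, C7 carries the cyclopropyl group and C4 is the terminal alkyne carbon with its hydrogen. Two bonds form, C8-C4 and C2-C7, so a five-membered ring closes through N5. As that ring appears, C8-N5 drops to a single bond, and the triple bond C4-C7 ends up double.

Now look at the second case: `C=C/[CH:8]=[N+:5](\C)[CH2-:2].C1CC1[C:7]#[CH:4]>>C=C[C@@H:8]1[N:5](C)[CH2:2][C:7](C2CC2)=[CH:4]1`. What is different? Only the group on C8: a vinyl group stands where the methyl group stood, and the alkyne, the methyl group on N5 and the cyclopropyl group are untouched. Note where the change sits: directly on C8, an atom that takes on one of the new bonds.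

What would you expect from the structures alone? The forecaster reasoned that a vinyl group would extend the conjugation across C8 and stabilise the reactant. It reasoned that part of this stabilization would be lost at the transition state as C8 turned tetrahedral. The forecaster thought that a methyl group would leave the dipole about as reactive as an unsubstituted one. The forecaster concluded that the methyl member should have the lower barrier. The forecaster argued that one vinyl group on an already delocalized dipole should have a real but limited effect on the gap.

What follows is electronic energy at ωB97M-V/def2-TZVP on geometries from B3LYP-D3(BJ)/def2-SVP in the gas phase wherever nothing else is named, with each barrier counted from the separated molecules. On the order of the two barriers, the blind forecast that the methyl member would have the lower barrier holds: the barrier in electronic energy above the separated molecules at ωB97M-V/def2-TZVP//B3LYP-D3(BJ)/def2-SVP in the gas phase for the vinyl member, 1.4 kcal/mol, is higher than that for the methyl member, -0.7 kcal/mol. The blind forecast of 1.5 kcal/mol for the gap by which the methyl member would lie below the other, both barriers taken in electronic energy above the separated molecules at ωB97M-V/def2-TZVP//B3LYP-D3(BJ)/def2-SVP in the gas phase, came out 0.6 kcal/mol too small, which counts as a hit. Read from one member to the other, the barrier in electronic energy above the separated molecules at ωB97M-V/def2-TZVP//B3LYP-D3(BJ)/def2-SVP in the gas phase of the methyl member lies 2.1 kcal/mol below that of the vinyl member.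

Now go to the two transition states and ask about the bonds in turn. Which bond do you look at to begin with? Take the one at the carbon that bears the changed group, and there C8-C4 at the transition state of the vinyl member, 2.44 Å, is shorter than that bond at the transition state of the methyl member, 2.54 Å. Then move across to the methylene end, where C2-C7 at the transition state of the methyl member, 2.58 Å, is longer than that bond at the transition state of the vinyl member, 2.40 Å.

How far has each new bond come? The bond orders are of Wiberg's kind, in the IAO basis, at B3LYP-D3(BJ)/def2-SVP. At C8, the share of its change in bond order that C8-C4 has made at the transition state of the vinyl member, 20%, and that at the transition state of the methyl member, 16%, are about the same. At the methylene end, the share of its change in bond order that C2-C7 has made at the transition state of the methyl member, 15%, is smaller than that at the transition state of the vinyl member, 23%. Within each member, how do the two new bonds stand against one another? C2-C7 and C8-C4 are about equally far along at the transition state of the vinyl member, and C8-C4 and C2-C7 are about equally far along at the transition state of the methyl member. And where on the path do the two saddle points lie? The transition state is early in both members.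

Where does the step end? The reaction energy in electronic energy between the separate, relaxed molecules of the two sides at ωB97M-V/def2-TZVP//B3LYP-D3(BJ)/def2-SVP in the gas phase for the vinyl member, -82.8 kcal/mol, is higher than that for the methyl member, -91.3 kcal/mol.

And the C8-C4 distance at the transition state: does it go along with the barrier here?

In this pair the lower barrier in electronic energy above the separated molecules at ωB97M-V/def2-TZVP//B3LYP-D3(BJ)/def2-SVP in the gas phase goes with the longer C8-C4 distance at the transition state.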